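Two bonds have to form and one has to break in `C[C:4]#[C:7]C.FC(F)O[BH:8]OC(F)F>>C/[C:4](=[CH:7]\C)[B:8](OC(F)F)OC(F)F`: C4-B8 and C7-H8 are the new bonds, and B8-H8 is lost. C4-C7 is drawn triple on the left and double on the right. Each of C4 and C7 carries a methyl group on the left, and B8 carries two difluoromethoxy groups and H8. Read from the drawing, H8 passes from B8 to C7, and B8 ends up bonded to C4. On the right, C4 holds a methyl group and B8, and C7 holds a methyl group and the former H8. The step drawn here, read from left to right, is a hydroboration of an alkyne by a free monomeric borane, boron and hydrogen adding to one side over four centres.

Where do the structures of this step come from? The saddle point and the minima on both sides were optimised at B3LYP-D3(BJ)/def2-SVP, in gas phase. Every other level here is a single point on those geometries.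

That leaves the energies open. How high is the barrier, and how far does its number differ from level to level? How far apart do the two sides of the step lie? Barriers are counted from the separated molecules; unless something else is named they are given in electronic energy, in the gas phase, at B3LYP-D3(BJ)/def2-SVP.

What does each single point do to the barrier? Start with the level whose name stands closest to the geometry's own. Going from B3LYP-D3(BJ)/def2-SVP to B3LYP/6-31G(d)//B3LYP-D3(BJ)/def2-SVP, in electronic energy in the gas phase, raises the barrier, counted from the separated molecules, by 8.5 kcal/mol. A second single point has the same basis set as that one: going from B3LYP-D3(BJ)/def2-SVP to B3LYP-D3(BJ)/6-31G(d)//B3LYP-D3(BJ)/def2-SVP, in electronic energy in the gas phase, raises the barrier, counted from the separated molecules, by 1.2 kcal/mol.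

Two levels then share one functional and differ in basis set. For the first of them, going from B3LYP-D3(BJ)/def2-SVP to M06-2X/6-311+G(d,p)//B3LYP-D3(BJ)/def2-SVP, in electronic energy in the gas phase, raises the barrier, counted from the separated molecules, by 2.8 kcal/mol. For the second, going from B3LYP-D3(BJ)/def2-SVP to M06-2X/6-31G(d)//B3LYP-D3(BJ)/def2-SVP, in electronic energy in the gas phase, raises the barrier, counted from the separated molecules, by 1.3 kcal/mol. The last level of this round has the basis set of the geometry's own level: going from B3LYP-D3(BJ)/def2-SVP to ωB97X-D/def2-SVP//B3LYP-D3(BJ)/def2-SVP, in electronic energy in the gas phase, moves the barrier, counted from the separated molecules, by 0.8 kcal/mol, which counts as about the same.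

How high is the barrier itself at each of these levels? On the geometries optimised at B3LYP-D3(BJ)/def2-SVP, the saddle point's and those of the minima on both sides, the barrier in electronic energy above the separated molecules in the gas phase comes to 12.1 kcal/mol at B3LYP-D3(BJ)/def2-SVP, 20.6 kcal/mol at B3LYP/6-31G(d), 13.3 kcal/mol at B3LYP-D3(BJ)/6-31G(d), 14.9 kcal/mol at M06-2X/6-311+G(d,p), 13.4 kcal/mol at M06-2X/6-31G(d) and 11.3 kcal/mol at ωB97X-D/def2-SVP.

The remaining question concerns the two ends of the step, with the alkyne and the borane on one side and the single molecule on the other. In the calculation the step has a reaction energy in electronic energy between the separate, relaxed molecules of the two sides at B3LYP-D3(BJ)/def2-SVP in the gas phase that comes to -46.3 kcal/mol. The first single point gives the step a reaction energy in electronic energy between the separate, relaxed molecules of the two sides at B3LYP/6-31G(d)//B3LYP-D3(BJ)/def2-SVP in the gas phase that comes to -40.1 kcal/mol. The second gives it a reaction energy in electronic energy between the separate, relaxed molecules of the two sides at B3LYP-D3(BJ)/6-31G(d)//B3LYP-D3(BJ)/def2-SVP in the gas phase that comes to -46.3 kcal/mol. Next comes a reaction energy in electronic energy between the separate, relaxed molecules of the two sides at M06-2X/6-311+G(d,p)//B3LYP-D3(BJ)/def2-SVP in the gas phase that comes to -40.6 kcal/mol. After that stands a reaction energy in electronic energy between the separate, relaxed molecules of the two sides at M06-2X/6-31G(d)//B3LYP-D3(BJ)/def2-SVP in the gas phase that comes to -43.8 kcal/mol. The round closes with a reaction energy in electronic energy between the separate, relaxed molecules of the two sides at ωB97X-D/def2-SVP//B3LYP-D3(BJ)/def2-SVP in the gas phase that comes to -47.0 kcal/mol.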